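I start from the drawing: `[CH2:6]=[N+:4]=[N-:3].COC(=O)O[C:2]1=[CH:9]CCCC1>>COC(=O)O[C@:2]12CCCC[C@H:9]1[N:3]=[N:4][CH2:6]2`. On the alkene side, C2 carries the methyl carbonate group through an oxygen. C9 is its ring neighbour and carries one hydrogen. Both atoms sit in a six-membered carbon ring, and the double bond C2-C9 joins them. On the other side stands the diazo group: C6 is a methylene end with two hydrogens, N4 is the middle nitrogen with the formal plus charge, and N3 is the terminal nitrogen with the formal minus charge. The step drawn here, read from left to right, is a 1,3-dipolar cycloaddition of a diazo compound to an alkene.

Now the bonds. C6-C2 forms. N3-C9 forms. C2-C9 drops to a single bond. C6-N4 drops to a single bond. The atoms C2, C9, N3, N4 and C6 close a new ring of five atoms.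

I have four questions before I touch an energy. How high is the barrier of this step? From which starting point do I count it? What happens to the number when the geometries stay and the method changes? Does a continuum solvent move it?

I fix the frame: the setting, unless another is named: electronic energy, ωB97M-V/def2-TZVP//B3LYP-D3(BJ)/def2-SVP, the gas phase, with a barrier measured from the separated molecules. I take the saddle point first, and the calculation assigns it a 20.0 kcal/mol barrier in electronic energy above the separated molecules at ωB97M-V/def2-TZVP//B3LYP-D3(BJ)/def2-SVP in the gas phase.

But two partners can meet before they react. That encounter is a minimum of its own, at the reactant end of the path. The same saddle point carries a 24.3 kcal/mol barrier in electronic energy above the complex of the two partners at ωB97M-V/def2-TZVP//B3LYP-D3(BJ)/def2-SVP in the gas phase.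

Now I keep the geometries and change the method. With the saddle point and the minima on both sides kept as optimised at B3LYP-D3(BJ)/def2-SVP, the barrier in electronic energy above the separated molecules in the gas phase comes to 16.4 kcal/mol at B3LYP-D3(BJ)/def2-SVP, 21.9 kcal/mol at M06-2X/def2-TZVP, 22.6 kcal/mol at ωB97X-D/def2-TZVP and 20.0 kcal/mol at ωB97M-V/def2-TZVP. I take the shifts one at a time. In electronic energy in the gas phase, the change from B3LYP-D3(BJ)/def2-SVP to M06-2X/def2-TZVP//B3LYP-D3(BJ)/def2-SVP raises the barrier, counted from the separated molecules, by 5.5 kcal/mol. Next, in electronic energy in the gas phase, the change from B3LYP-D3(BJ)/def2-SVP to ωB97X-D/def2-TZVP//B3LYP-D3(BJ)/def2-SVP raises the barrier, counted from the separated molecules, by 6.2 kcal/mol.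

The solvent comes last. At B3LYP-D3(BJ)/def2-SVP, in electronic energy, a conductor-like polarizable continuum model of acetonitrile in place of the gas phase moves the barrier, counted from the separated molecules, by 0.7 kcal/mol: the two values count as about the same. Next, at B3LYP-D3(BJ)/def2-SVP, in electronic energy, the SMD (solvation model based on density) continuum model of acetonitrile in place of the gas phase moves the barrier, counted from the separated molecules, by 0.1 kcal/mol: the two values count as about the same. I switch to the other solvent. At B3LYP-D3(BJ)/def2-SVP, in electronic energy, a conductor-like polarizable continuum model of toluene in place of the gas phase moves the barrier, counted from the separated molecules, by 0.4 kcal/mol: the two values count as about the same. Then, at B3LYP-D3(BJ)/def2-SVP, in electronic energy, the SMD (solvation model based on density) continuum model of toluene in place of the gas phase moves the barrier, counted from the separated molecules, by 0.2 kcal/mol: the two values count as about the same.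

Where does the step lead? It leads to `COC(=O)O[C@:2]12CCCC[C@H:9]1[N:3]=[N:4][CH2:6]2`, with the new ring fused to the old one at C2 and C9. The path has a reaction energy that comes to -26.0 kcal/mol in electronic energy between the minima at the two ends of the path at B3LYP-D3(BJ)/def2-SVP in the gas phase. It also has a reaction energy that comes to -34.4 kcal/mol in electronic energy between the minima at the two ends of the path at ωB97M-V/def2-TZVP//B3LYP-D3(BJ)/def2-SVP in the gas phase.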